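In `C[C:8](=[CH2:2])[C-:4](F)[N+:6](C)=[CH2:7]>>C[C:8]1=[C:4](F)[N:6](C)[CH2:7][CH2:2]1` the bond that has to be made is C7-C2. No bond breaks outright. N6-C7 drops to a single bond, C8-C2 drops to a single bond, and C4-C8 rises to a double bond.

The drawing shows where these changes sit. C8 carries a methyl group and is joined to C2 by a double bond. C4 carries the fluorine and the formal negative charge. N6 carries a methyl group and the formal positive charge, and it is joined to C7 by a double bond. The chain of reacting atoms runs C2, C8, C4, N6, C7, and its two methylene ends are the atoms that meet.

As drawn, from left to right, this step is a 1,5-electrocyclisation of a C-vinyl azomethine ylide.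

How high is the saddle point on the way from one end of this path to the other? Which number belongs to each kind of energy, and where does the count start?

One convention comes before any number: unless something else is named, barriers are counted from the reactant at its lowest located minimum and given in electronic energy, in the gas phase, at ωB97M-V/def2-TZVP//B3LYP-D3(BJ)/def2-SVP. On that count, the step has a 5.9 kcal/mol barrier at ωB97M-V/def2-TZVP//B3LYP-D3(BJ)/def2-SVP in the gas phase, in electronic energy, above the reactant at its lowest located minimum.

What happens once the nuclei are allowed their vibrations? Zero-point energy is the vibrational energy that a molecule keeps even in its lowest quantum state. With this term included, the step has a 5.7 kcal/mol barrier at ωB97M-V/def2-TZVP//B3LYP-D3(BJ)/def2-SVP in the gas phase, in electronic energy with zero-point energy, above the reactant at its lowest located minimum.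

Enthalpy is the next kind of energy to try. Here the step shows a 5.2 kcal/mol barrier at ωB97M-V/def2-TZVP//B3LYP-D3(BJ)/def2-SVP in the gas phase, in enthalpy, above the reactant at its lowest located minimum. And with the functional used for the geometries? The barrier, counted from the reactant at its lowest located minimum, moves by 0.7 kcal/mol when enthalpy takes the place of electronic energy at B3LYP-D3(BJ)/def2-SVP in the gas phase: the two values count as about the same.

What does free energy make of the same saddle point? With every mode treated as harmonic, the step has a 6.1 kcal/mol barrier at ωB97M-V/def2-TZVP//B3LYP-D3(BJ)/def2-SVP in the gas phase, in free energy (harmonic, 1 atm), above the reactant at its lowest located minimum. Treating the low modes separately brings a 6.0 kcal/mol barrier at ωB97M-V/def2-TZVP//B3LYP-D3(BJ)/def2-SVP in the gas phase, in free energy (low modes after Grimme, 1 atm), above the reactant at its lowest located minimum.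

The standard state remains to be changed. For the harmonic treatment, the step then has a 6.1 kcal/mol barrier at ωB97M-V/def2-TZVP//B3LYP-D3(BJ)/def2-SVP in the gas phase, in free energy (harmonic, 1 M), above the reactant at its lowest located minimum. With the low modes treated separately, it has a 6.0 kcal/mol barrier at ωB97M-V/def2-TZVP//B3LYP-D3(BJ)/def2-SVP in the gas phase, in free energy (low modes after Grimme, 1 M), above the reactant at its lowest located minimum.

From where is all of this counted? One molecule reacts here, so no complex of two partners enters the question. The minimum at the reactant end of the path is a starting point of its own, and from it the step has a 5.9 kcal/mol barrier at ωB97M-V/def2-TZVP//B3LYP-D3(BJ)/def2-SVP in the gas phase, in electronic energy, above the minimum at the reactant end of the path.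

Where does the step lead? It ends in `CC1=C(F)N(C)CC1`, which holds a five-membered ring. The step shows a reaction energy of -52.0 kcal/mol at ωB97M-V/def2-TZVP//B3LYP-D3(BJ)/def2-SVP in the gas phase, in electronic energy, between the minima at the two ends of the path. The calculation also finds a reaction energy of -44.9 kcal/mol at B3LYP-D3(BJ)/def2-SVP in the gas phase, in electronic energy, between the minima at the two ends of the path.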